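What does the drawing itself settle? The reaction is `CO/[CH:6]=[CH:7]/[CH:2]=[CH2:9].FC(F)[CH:5]=[O:4]>>CO[C@@H:6]1[CH:7]=[CH:2][CH2:9][C@@H:5](C(F)F)[O:4]1`. A methoxy group sits on C6, one end of the diene, and C9 at the other end is a methylene end. C5 is the carbonyl carbon of the aldehyde, doubly bonded to O4, and it bears the group that varies: difluoromethyl in this drawing, 2-chlorophenyl in the other member, whose aldehyde is `[O:4]=[CH:5]c1ccccc1Cl`. Two bonds form, C9-C5 and C6-O4, and a ring of six atoms closes. The change sits directly on an atom that gains a bond.

What should such a change do to the barrier? From the structures one would expect the difluoromethyl group to act as a strong inductive acceptor on C5. It should make C5 more positive and lower the empty carbonyl orbital. The forecaster expected the 2-chlorophenyl ring to be a much weaker acceptor. The forecaster reasoned that the ring would lose conjugation with the carbonyl as C5 pyramidalizes. The ortho chlorine should also get in the way of C9 coming up to C5. The forecaster concluded that the difluoromethyl member would have the lower barrier and guessed how wide the gap would be.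

Unless the sentence names something else, read every energy as electronic energy at ωB97M-V/def2-TZVP on geometries from B3LYP-D3(BJ)/def2-SVP in the gas phase and every barrier as measured from the separated molecules. Each member's transition state is the exo one; the endo paths are not compared here. On the direction, the blind forecast that the difluoromethyl member would have the lower barrier holds: the barrier in electronic energy above the separated molecules at ωB97M-V/def2-TZVP//B3LYP-D3(BJ)/def2-SVP in the gas phase for the difluoromethyl member, 13.0 kcal/mol, is lower than that for the 2-chlorophenyl member, 18.7 kcal/mol. The blind forecast of 4.0 kcal/mol for the gap by which the difluoromethyl member would lie below the other, both barriers taken in electronic energy above the separated molecules at ωB97M-V/def2-TZVP//B3LYP-D3(BJ)/def2-SVP in the gas phase, came out 1.7 kcal/mol too small, which counts as a hit. Across the pair, the barrier in electronic energy above the separated molecules at ωB97M-V/def2-TZVP//B3LYP-D3(BJ)/def2-SVP in the gas phase of the difluoromethyl member lies 5.7 kcal/mol below that of the 2-chlorophenyl member.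

A barrier alone says nothing about the structure at its top, so what has to be inspected next? C5 carries the changed group, and C9-C5 is the new bond at that carbon. The calculation has 2.02 Å for C9-C5 and 2.19 Å for C6-O4 at the transition state of the difluoromethyl member, against 2.02 Å for C9-C5 and 2.06 Å for C6-O4 at the transition state of the 2-chlorophenyl member. Charges are IAO charges and bond orders are Wiberg bond orders in the IAO basis, at B3LYP-D3(BJ)/def2-SVP. Set side by side, the two members are about the same in the C9-C5 distance, the charge on C9, the charge on C6, the charge on C5 and the charge on O4, all at the transition state.

How far has each bond come within its own member? At the transition state of the difluoromethyl member, C9-C5 is further along than C6-O4, and at the transition state of the 2-chlorophenyl member, C9-C5 is further along than C6-O4. Where along the path does each transition state stand? The transition state of the difluoromethyl member is early, while the transition state of the 2-chlorophenyl member is central.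

Where does the step end? Comparing the two sides of each reaction, the reaction energy in electronic energy between the separate, relaxed molecules of the two sides at ωB97M-V/def2-TZVP//B3LYP-D3(BJ)/def2-SVP in the gas phase for the difluoromethyl member, -38.0 kcal/mol, is lower than that for the 2-chlorophenyl member, -30.5 kcal/mol. Does the barrier gap hang on the energy method? With the method of the geometries, the barrier in electronic energy above the separated molecules at B3LYP-D3(BJ)/def2-SVP in the gas phase for the difluoromethyl member, 7.1 kcal/mol, is lower than that for the 2-chlorophenyl member, 14.5 kcal/mol.

What of the oxygen end of the new ring? C6-O4 at the transition state of the 2-chlorophenyl member, 2.06 Å, is shorter than that bond at the transition state of the difluoromethyl member, 2.19 Å. Does the barrier go along with a bond distance in this pair?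

In this pair the lower barrier in electronic energy above the separated molecules at ωB97M-V/def2-TZVP//B3LYP-D3(BJ)/def2-SVP in the gas phase goes with the longer C6-O4 distance at the transition state.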